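Take the step `CC[C:4]1=[C:2](OC)[C@H:8]2CC[C@@H:3]1[C:5]2=[O:1]>>CC[C:4]1=[CH:3]CC[CH:8]=[C:2]1OC.[C-:5]#[O+:1]` and begin with the bonds that have to go. In the ketone, C5 carries O1 and bridges C8 and C3, so C8-C5 and C3-C5 are the two bonds that break. Nothing forms between atoms that were apart. The rest is a matter of bond order: C8-C2 rises to a double bond, C4-C3 rises to a double bond, and C2-C4 drops to a single bond. C5-O1, drawn double in the ketone, leaves as the triple bond of `[C-]#[O+]`. The six-membered ring, with the ethyl group on C4 and the methoxy group on C2, remains in `CCC1=CCCC=C1OC`.

The step drawn here, read from left to right, is a cheletropic loss of carbon monoxide from a cyclic ketone to a diene.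

What is open here? How high is the saddle point of this step, and how far does that number differ from level to level? You have one set of structures to work with: the saddle point and the minima on both sides were optimised at B3LYP-D3(BJ)/def2-SVP, and each other level is a single point on those structures. Energies are given in electronic energy at B3LYP-D3(BJ)/def2-SVP in the gas phase, unless something else is named, and a barrier is counted from the reactant at its lowest located minimum. For the step you have just read, the calculation finds a 33.4 kcal/mol barrier in electronic energy above the reactant at its lowest located minimum at B3LYP-D3(BJ)/def2-SVP in the gas phase. Now swap the basis set: what comes out? A single point with the other basis set gives a 32.2 kcal/mol barrier in electronic energy above the reactant at its lowest located minimum at B3LYP-D3(BJ)/6-31G(d)//B3LYP-D3(BJ)/def2-SVP in the gas phase. Next, take a different functional with the original basis set, and you have a 40.1 kcal/mol barrier in electronic energy above the reactant at its lowest located minimum at PBE0-D3(BJ)/def2-SVP//B3LYP-D3(BJ)/def2-SVP in the gas phase.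

And the two sides of the step, ketone against ring and carbon monoxide? For these you start from a reaction energy in electronic energy between the separate, relaxed molecules of the two sides at B3LYP-D3(BJ)/def2-SVP in the gas phase that comes to 7.8 kcal/mol. The other basis set brings a reaction energy in electronic energy between the separate, relaxed molecules of the two sides at B3LYP-D3(BJ)/6-31G(d)//B3LYP-D3(BJ)/def2-SVP in the gas phase that comes to 8.3 kcal/mol. With the different functional you get a reaction energy in electronic energy between the separate, relaxed molecules of the two sides at PBE0-D3(BJ)/def2-SVP//B3LYP-D3(BJ)/def2-SVP in the gas phase that comes to 18.7 kcal/mol.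

How large is each shift in the barrier? Take the levels in the same order. Set against B3LYP-D3(BJ)/def2-SVP, B3LYP-D3(BJ)/6-31G(d)//B3LYP-D3(BJ)/def2-SVP lowers the barrier, counted from the reactant at its lowest located minimum, by 1.3 kcal/mol, both in electronic energy in the gas phase. For the change of functional, set against B3LYP-D3(BJ)/def2-SVP, PBE0-D3(BJ)/def2-SVP//B3LYP-D3(BJ)/def2-SVP raises the barrier, counted from the reactant at its lowest located minimum, by 6.6 kcal/mol, both in electronic energy in the gas phase.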